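How far along its path does the saddle point of `O=[S:2]1(=O)[CH2:3][CH:7]=[C:4](c2ccccn2)[CH2:6]1>>O=[S:2]=O.c1ccc([C:4]([CH:7]=[CH2:3])=[CH2:6])nc1` lie, and does this step go with the others of its class?

Let us take the bonds one at a time. Two bonds have to break, C3-S2 and C6-S2, and no new bond has to be made between atoms that stood apart. The remaining changes lie in the carbon chain: C3-C7 rises to a double bond, C4-C6 rises to a double bond, and C7-C4 drops to a single bond. The reactant, `O=[S:2]1(=O)[CH2:3][CH:7]=[C:4](c2ccccn2)[CH2:6]1`, is a five-membered ring built from S2, C3, C7, C4 and C6. The products are sulfur dioxide, `O=S=O`, and the diene `C=CC(=C)c1ccccn1`.

As drawn, from left to right, this step is a cheletropic loss of sulfur dioxide from a 3-sulfolene to a diene.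

Now walk round the ring of the reactant, starting from the sulfur. S2 carries two doubly bonded oxygens and is bonded to C3 and to C6. Those two oxygens stay on S2 in the product. C3 and C6 are both methylene carbons, each with two hydrogens and nothing else beyond its two ring bonds. C3 is joined to C7, which bears one hydrogen. C7 is joined to C4 by the one double bond of the ring. C4 bears no hydrogen. It carries a pyridine ring, attached through the pyridine carbon next to the ring nitrogen, and that nitrogen stands two bonds from C4. C4 is also bonded to C6, and C6 leads back to S2.

The two carbons that part from the sulfur therefore have different neighbours as drawn. C3 stands next to C7 with its hydrogen, whereas C6 stands next to C4 with its pyridine ring. No bond to hydrogen changes in this step, and no bond of the pyridine ring is among those that change. In the diene the chain runs C3, C7, C4, C6, with a methylene group at each end and the pyridine ring on the inner carbon C4.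

At B3LYP-D3(BJ)/def2-SVP in the gas phase: electronic energies, counted from the minimum at the reactant end of the path; a bond's progress is the share made of its change in Wiberg bond order between the path's two ends. 20.2 kcal/mol is the barrier, -1.2 kcal/mol the reaction energy. The saddle point has C3-S2 at 2.49 Å (bond order 0.26) and C6-S2 at 2.16 Å (bond order 0.44). At the saddle point the two breaking bonds have come 54% of their way on the mean; its class, 408 steps computed alike, has a median of 54%, with eight of ten from 50% to 58%: this step lies inside that span. These steps split at their median reaction energy, +1.1 kcal/mol: the half with the lower reaction energies has its saddle points at a median of 54%, the other half at 55%: within a point of each other: in this class the two halves do not part; this step is of the half with the lower reaction energies. Its class beside two others computed alike, in the order of their median reaction energies; each gives that median and the median of how far the bonds have come at the saddle points: 273 steps of the kind a 1,3-dipolar cycloaddition of a nitrile imine to an alkene: -56.0 kcal/mol, 23%; 299 steps of the kind a 1,3-dipolar cycloaddition of a sulfine (a thiocarbonyl oxide) to an alkene: -30.6 kcal/mol, 37%; this step's own class, 408 steps: +1.1 kcal/mol, 54%. Within 4 points of the median of this step's class: there lie eight of ten or more of its steps, and so much a next step of the class has to allow for. This step's barrier is better taken from ωB97M-V/def2-TZVP, which on the same geometries gives 34.9 kcal/mol. For steps of this kind ωB97M-V/def2-TZVP puts the reaction energy about 13 kcal/mol higher than B3LYP-D3(BJ)/def2-SVP does, which would make it about +12 kcal/mol for this step. In electronic energy the step is therefore uphill, not downhill. At ωB97M-V/def2-TZVP the median reaction energy for this step's class would be about +14 kcal/mol in place of +1.1 kcal/mol. At ωB97M-V/def2-TZVP the median reaction energy for the 1,3-dipolar cycloaddition of a sulfine to an alkene would be about -27 kcal/mol in place of -30.6 kcal/mol.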